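Start with what sits around the reacting atoms. In `CC[C:9]#[N+:4][O-:1]` the carbon C9 carries an ethyl group and is triply bonded to N4, which bears the formal positive charge; O1 at the end bears the negative one. In `O=C1CC[CH:3]=[C:7]1Br` the ring double bond runs between C3 and C7. C7 carries the bromine and is joined directly to the ketone carbon, while C3 carries a hydrogen and is joined to a ring methylene group.

The product `CC[C:9]1=[N:4][O:1][C@@:7]2(Br)C(=O)CC[C@@H:3]12` tells which ends meet. C9-C3 forms and O1-C7 forms, so the oxygen ends up on the carbon that holds bromine, next to the ketone. C9-N4 drops to a double bond and C3-C7 drops to a single bond. The result is a new ring fused onto the cyclopentanone along C3-C7. At the saddle point the reacting atoms form a ring of five atoms: C9, N4, O1, C7 and C3.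

Two questions follow for anyone planning around this step. How high is the barrier, and how does that number depend on the level named beside it? All structures come from one optimisation, and the convention is this: unless something else is named, an energy here is an electronic energy at B3LYP-D3(BJ)/def2-SVP in the gas phase, and a barrier is counted from the separated molecules.

For the climb, the optimised structures yield a barrier in electronic energy above the separated molecules at B3LYP-D3(BJ)/def2-SVP in the gas phase that comes to 8.6 kcal/mol. The energy of the whole step is a reaction energy in electronic energy between the separate, relaxed molecules of the two sides at B3LYP-D3(BJ)/def2-SVP in the gas phase that comes to -37.1 kcal/mol.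

Now the other levels, each as a single point on those optimised structures, beginning with the closest relative by name. There the calculation finds a barrier in electronic energy above the separated molecules at B3LYP-D3(BJ)/6-31G(d)//B3LYP-D3(BJ)/def2-SVP in the gas phase that comes to 7.7 kcal/mol. As for the shift, set against B3LYP-D3(BJ)/def2-SVP, B3LYP-D3(BJ)/6-31G(d)//B3LYP-D3(BJ)/def2-SVP moves the barrier, counted from the separated molecules, by 0.9 kcal/mol, which counts as about the same, both in electronic energy in the gas phase.

Next is the level of the same name with the dispersion term left off. It gives a barrier in electronic energy above the separated molecules at B3LYP/6-31G(d)//B3LYP-D3(BJ)/def2-SVP in the gas phase that comes to 16.0 kcal/mol. In this case, set against B3LYP-D3(BJ)/def2-SVP, B3LYP/6-31G(d)//B3LYP-D3(BJ)/def2-SVP raises the barrier, counted from the separated molecules, by 7.4 kcal/mol, both in electronic energy in the gas phase. Its value for the whole step is a reaction energy in electronic energy between the separate, relaxed molecules of the two sides at B3LYP/6-31G(d)//B3LYP-D3(BJ)/def2-SVP in the gas phase that comes to -32.3 kcal/mol.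

What do the two remaining levels say? One of them returns a barrier in electronic energy above the separated molecules at ωB97X-D/def2-TZVP//B3LYP-D3(BJ)/def2-SVP in the gas phase that comes to 16.3 kcal/mol, beside a reaction energy in electronic energy between the separate, relaxed molecules of the two sides at ωB97X-D/def2-TZVP//B3LYP-D3(BJ)/def2-SVP in the gas phase that comes to -37.8 kcal/mol. For its shift, set against B3LYP-D3(BJ)/def2-SVP, ωB97X-D/def2-TZVP//B3LYP-D3(BJ)/def2-SVP raises the barrier, counted from the separated molecules, by 7.7 kcal/mol, both in electronic energy in the gas phase.

The other comes out with a barrier in electronic energy above the separated molecules at M06-2X/def2-TZVP//B3LYP-D3(BJ)/def2-SVP in the gas phase that comes to 17.3 kcal/mol, beside a reaction energy in electronic energy between the separate, relaxed molecules of the two sides at M06-2X/def2-TZVP//B3LYP-D3(BJ)/def2-SVP in the gas phase that comes to -38.4 kcal/mol. Here, set against B3LYP-D3(BJ)/def2-SVP, M06-2X/def2-TZVP//B3LYP-D3(BJ)/def2-SVP raises the barrier, counted from the separated molecules, by 8.7 kcal/mol, both in electronic energy in the gas phase.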